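`CCOC(=O)/[CH:9]=[CH:1]/[CH2:5][B:8]1OCCO1>>CCOC(=O)[C@@H:9]([CH:1]=[CH2:5])[B:8]1OCCO1`

`Brc1ccc(/[CH:9]=[CH:1]/[CH2:5][B:8]2OCCO2)cc1>>Brc1ccc([C@H:9]([CH:1]=[CH2:5])[B:8]2OCCO2)cc1`

Each of the two reactions drawn here, read from left to right, is a 1,3-borotropic shift of an allylboron compound.

The single change between the two structures is the group on C9: an ethoxycarbonyl group in the ethoxycarbonyl member, a 4-bromophenyl ring in the 4-bromophenyl member. Everything else in the drawings is shared. Each reactant is an allylboron compound: a three-carbon chain of C9, C1 and C5, with the double bond C1-C9 and the boron atom B8 attached at the methylene end, C5. Note to self on the ring around boron: it has five atoms, namely boron, two oxygens and two carbons, and it is drawn the same on both sides of the arrow. In the ethoxycarbonyl member, C9 is bonded straight to the carbonyl carbon of the ester, and the ester's second oxygen carries the ethyl group. In the 4-bromophenyl member, C9 is bonded straight to a benzene ring with bromine at the opposite ring position. The bond changes are the same for both: B8-C9 forms and B8-C5 breaks. C1-C9 drops to a single bond, and C5-C1 rises to a double bond. So the varied group sits on an atom that takes on a new bond. In each product, C9 is a stereocentre carrying hydrogen, the varied group, the boron ring and a vinyl group made of C1 and C5.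

For either member a barrier is the height above the reactant at its lowest located minimum; a gap is called only where it is larger than 1.0 kcal/mol; the kind of energy and the medium stay the same throughout: electronic energy, in the gas phase; one set of geometries, from B3LYP-D3(BJ)/def2-SVP, serves both levels.

At B3LYP/def2-SVP the barrier is 42.3 kcal/mol for the ethoxycarbonyl member and 44.5 kcal/mol for the 4-bromophenyl member; the ethoxycarbonyl member's is the lower by 2.2 kcal/mol.

At B3LYP-D3(BJ)/def2-SVP the calculation gives 40.4 kcal/mol for the ethoxycarbonyl member and 42.0 kcal/mol for the 4-bromophenyl member: the two lie 1.6 kcal/mol apart, and the ethoxycarbonyl member has the lower barrier.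

From B3LYP/def2-SVP to B3LYP-D3(BJ)/def2-SVP the ethoxycarbonyl member's barrier moves by -1.9 kcal/mol and the 4-bromophenyl member's by -2.5 kcal/mol: the gap (the 4-bromophenyl member's barrier less the ethoxycarbonyl member's) goes from +2.2 kcal/mol to +1.6 kcal/mol and so moves by 0.6 kcal/mol.

Across 90 counted pairs of 91 reactions in this class, by size, the median move is 2.5 kcal/mol for a barrier and 0.8 kcal/mol for a gap, and eight gaps of ten move by 1.1 kcal/mol or less; counted over the 57 pairs whose gap is called at B3LYP/def2-SVP: the same order at B3LYP-D3(BJ)/def2-SVP in 52, the other order in none, too close to call in 5; this pair is one of those counted.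

Where a further pair of the class comes in, carry the gap over from B3LYP/def2-SVP to B3LYP-D3(BJ)/def2-SVP unchanged and allow 1.1 kcal/mol, which covers eight cases of ten; a single barrier is another matter: its median move, 2.5 kcal/mol, is at least twice the gap's, 0.8 kcal/mol; the 1.1 kcal/mol comes from the spread of the gaps' moves and says nothing of the error of either level.

For this pair the gap's move is 0.6 kcal/mol: within the 1.1 kcal/mol that covers eight cases of ten; the pair's order holds: the ethoxycarbonyl member has the lower barrier at B3LYP/def2-SVP and at B3LYP-D3(BJ)/def2-SVP.

How often such an estimate holds was counted on some computed cases of the class; for further cases it may hold less often.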